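Which bonds have to be made and broken, and between which labelled atoms, in the step `C[C:4]#[N+:7][CH-:2]/[C:5](C(F)F)=[N:6]/C>>C[c:4]1[n:7][cH:2][c:5](C(F)F)[n:6]1C`?

The step drawn here, read from left to right, is a ring closure of a C-imidoyl nitrile ylide to an imidazole.

One bond has to be made, C4-N6, and it closes the ring. No bond has to be broken outright: every connection drawn in the reactant is still drawn in the product, and the other changes are changes of drawn bond order. The reactant is an open chain of five heavy atoms running C4, N7, C2, C5, N6, with C4 and N6 at its two ends. C4 carries a methyl group and is triple-bonded to N7, which bears the formal positive charge. C2 bears the formal negative charge and one hydrogen. C5 carries the difluoromethyl group and is double-bonded to N6, and N6 carries the second methyl group. The product is a neutral imidazole, and its ring has five members. In that ring, C4-N7 is drawn as a double bond in place of the triple bond. C5-N6 drops to a single bond, and C2-C5 rises to a double bond. The formal charges on N7 and C2 are gone from the drawing, and C4 stands between the two ring nitrogens, bonded to N6 through the new bond.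

Energies, geometries and harmonic frequencies alike come from B3LYP-D3(BJ)/def2-SVP, gas phase; the class is one in which one molecule becomes another; both reaction energies are differences between the reactant and the product, each at its lowest located minimum, product side less reactant side; each species counts as an ideal gas at 1 atm, 298.15 K. A correction of +5.3 kcal/mol leads from this step's reaction energy of -65.2 kcal/mol in electronic energy to -59.9 kcal/mol in free energy. Zero-point energy and thermal enthalpy give +2.2 kcal/mol of the correction, the entropy term +3.1 kcal/mol. For the 14,077 computed steps of whatever class in which one molecule becomes another, the largest with 26 non-hydrogen atoms, 0.0 kcal/mol is the median correction, and from -1.7 kcal/mol to +2.8 kcal/mol lie four in five; so a step of no known class is estimated by its electronic reaction energy unchanged, with 2.8 kcal/mol as the margin. The 43 steps counted for this class have their median correction at +4.9 kcal/mol, and four in five of the corrections lie between +4.0 kcal/mol and +5.7 kcal/mol; this step lies inside that range. Knowing the class sharpens the estimate: add 4.9 kcal/mol to the electronic reaction energy of a further step to reach the one in free energy, margin 0.9 kcal/mol, as far as that range reaches from the median; the two margins come from how far the corrections scatter; the error of the level itself is in neither. Here the rule by the count of molecules leaves -65.2 kcal/mol as it stands, and the calculation gives -59.9 kcal/mol: a gap of 5.3 kcal/mol, outside that rule's margin of 2.8 kcal/mol. With the class's median instead, -65.2 kcal/mol plus 4.9 kcal/mol makes -60.3 kcal/mol, 0.4 kcal/mol away from the computed -59.9 kcal/mol, inside the class's margin of 0.9 kcal/mol; the nearer estimate is the class's.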